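In `C1CC1[S-:6].CC(C)(C)[S:9][S:3]C>>CC(C)(C)[S:9][S:6]C1CC1.C[S-:3]`, S6 bears a formal negative charge and sits on a cyclopropyl ring, S9 carries a tert-butyl group, and S3 carries a methyl group. On the left, S9 and S3 are bonded to each other, and S6 is bonded to neither of them. On the right, S6-S9 is a new bond, S9-S3 is lost, and S3 stands with its methyl group as the anion. The tert-butyl group therefore stands directly on the sulfur that receives S6, while the sulfur that departs holds the methyl group. The step drawn here, read from left to right, is a thiol-disulfide exchange, in which a thiolate attacks one sulfur of a disulfide and the other sulfur leaves as a thiolate. This calculation treats one thiolate anion and one disulfide in a continuum model of the solvent, with no explicit solvent molecule and with no thiol or added base. Partner A is `[S-:6]C1CC1`, which bears S6, and partner B is `C[S:3][S:9]C(C)(C)C`, which bears S3 and S9.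

Several things are open at this point. Which partner supplies electrons on the way to the saddle point? How long are S6-S9 and S9-S3 there, and where does that point lie between the two ends of the path? How high is the barrier, what does bending each partner into shape cost, and where does the step end?

Electrons come first. Charges are IAO charges and bond orders are Wiberg bond orders in the IAO basis, at B3LYP-D3(BJ)/ma-def2-SVP (with p functions on hydrogen). In the frontier orbitals, the gap from the HOMO of partner B to the LUMO of partner A at B3LYP-D3(BJ)/ma-def2-SVP (with p functions on hydrogen), 7.1 eV, is larger than the gap from the HOMO of partner A to the LUMO of partner B at B3LYP-D3(BJ)/ma-def2-SVP (with p functions on hydrogen), 4.0 eV. At the attacking sulfur, the calculation has S6 with a charge of -0.87 e at the reactant end of the path and S6 with a charge of -0.38 e at the transition state. At the departing sulfur, the pair is S3 with a charge of 0.00 e at the reactant end of the path and S3 with a charge of -0.44 e at the transition state. The sulfur under attack has S9 with a charge of -0.05 e at the reactant end of the path and S9 with a charge of -0.08 e at the transition state. Partner A has given up 0.55 e of charge at the transition state.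

The geometry of the saddle point comes next. The optimised structure has lengths of 2.51 Å for S6-S9 and 2.55 Å for S9-S3 at the transition state, with an angle S6-S9-S3 of 163° at the transition state. Reference distances for these bonds are an S9-S3 distance of 2.08 Å at the reactant end of the path and an S6-S9 distance of 2.09 Å at the product end of the path. The saddle point has a single imaginary frequency of 93i cm-1. In bond order, the same structure has S6-S9 with a bond order of 0.50 at the transition state and S9-S3 with a bond order of 0.46. The two forming and breaking bonds have made 52% of their change in bond order on average, and the saddle point is central.

With the geometry settled, the energies can be taken up. Energies are given in electronic energy with zero-point energy at ωB97M-V/def2-TZVP//B3LYP-D3(BJ)/ma-def2-SVP (with p functions on hydrogen) in a conductor-like polarizable continuum model of water and a barrier is counted from the complex of the two partners, unless something else is named; the geometries were optimised in that medium too. The calculation gives a barrier that comes to 20.3 kcal/mol above the complex of the two partners, in electronic energy with zero-point energy at ωB97M-V/def2-TZVP//B3LYP-D3(BJ)/ma-def2-SVP (with p functions on hydrogen) in a conductor-like polarizable continuum model of water. What does it take to bend each partner into shape at the saddle point? The 0.3 kcal/mol of electronic energy to distort partner A, the 23.4 kcal/mol of electronic energy to distort partner B and the electronic interaction energy of -15.2 kcal/mol between them add up to the barrier of 8.5 kcal/mol in electronic energy above the separated molecules at B3LYP-D3(BJ)/ma-def2-SVP (with p functions on hydrogen) in a conductor-like polarizable continuum model of water. Where does the step end? It closes with a reaction energy that comes to 2.5 kcal/mol between the minima at the two ends of the path, in electronic energy with zero-point energy at ωB97M-V/def2-TZVP//B3LYP-D3(BJ)/ma-def2-SVP (with p functions on hydrogen) in a conductor-like polarizable continuum model of water.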